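In `C[C@@H:4]1[C:1](=[O:7])[CH2:5][CH:3]=[C:8]1c1ccccc1` the carbonyl carbon C1 carries O7 and has two ring neighbours: C4, which bears a methyl group, and C5, a methylene carbon. C4 is also bonded to C8, and C8 bears the phenyl group. C8 is double-bonded to C3, and C3 closes the ring through C5. The ring as drawn has five members, and the carbonyl group is part of it. The step as drawn is `C[C@@H:4]1[C:1](=[O:7])[CH2:5][CH:3]=[C:8]1c1ccccc1>>C/[CH:4]=[C:8](/c1ccccc1)[CH:3]=[CH2:5].[C-:1]#[O+:7]`. As drawn, from left to right, this step is a cheletropic loss of carbon monoxide from a cyclic ketone to a diene.

Reading the two sides against each other, C4-C1 breaks and C5-C1 breaks, so C1 leaves the ring with O7. C4-C8 gains double-bond character and C3-C5 gains double-bond character, while C8-C3 drops to a single bond. C1-O7 is drawn as a triple bond on the right-hand side. In the diene the methyl group stands on the terminal carbon C4, the phenyl group stands on the inner carbon C8, and C5 is the terminal methylene carbon.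

What should these structures lead one to anticipate? The forecaster thought the thermal pathway would be allowed, and it expected one stage through a single transition state with no intermediate. The forecaster reasoned that the barrier should be high since two carbon-carbon bonds would be lost. It thought the incipient conjugation and the forming carbon-oxygen triple bond would offer the only compensation at the transition state. It expected the phenyl group on C8 to help stabilize the partial allylic character of the opening ring. The methyl group on C4 was thought to add a little further stabilization, and the forecaster expected both groups to lower the barrier somewhat relative to the bare ring. The two breaking bonds would not be equivalent. The forecaster reasoned that C4-C1 should be the weaker bond since the substituted carbon C4 would better carry partial radical or cationic character. It expected C4-C1 to stretch earlier than C5-C1. The forecaster concluded that the transition state should lie midway since both ring bonds would have to be substantially broken before carbon monoxide could depart.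

The path itself can now be followed from the reactant end. For what comes next, unless something else is named, an energy here is an electronic energy at B3LYP-D3(BJ)/def2-SVP in the gas phase, and a barrier is counted from the minimum at the reactant end of the path. By bond order is meant the Wiberg bond order in the IAO basis. The two bonds that hold C1 in the ring are what there is to look at in the molecule. At 26% of the stretch of the path in which the bonds change the electronic energy at B3LYP-D3(BJ)/def2-SVP in the gas phase is 41.9 kcal/mol above the minimum at the reactant end of the path, with C4-C1 at 1.67 Å (bond order 0.84), C5-C1 at 1.98 Å (0.68).

Where on this stretch does the summit stand? The transition state lies at 55% of the stretch of the path in which the bonds change. On its position, the blind forecast that the transition state would be central holds: judged by how far the bond changes have come, the transition state is central. How high is that summit? The calculation gives a barrier of 57.9 kcal/mol in electronic energy above the minimum at the reactant end of the path at B3LYP-D3(BJ)/def2-SVP in the gas phase. Beside it stands a barrier of 60.2 kcal/mol in electronic energy above the minimum at the reactant end of the path at ωB97M-V/def2-TZVP//B3LYP-D3(BJ)/def2-SVP in the gas phase. The blind forecast of 47.0 kcal/mol for the barrier in electronic energy above the minimum at the reactant end of the path at B3LYP-D3(BJ)/def2-SVP in the gas phase lies 10.9 kcal/mol under the calculated value.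

Do the two ring bonds change together or one after the other? C4-C1 is half changed at 53% of the stretch of the path in which the bonds change. C5-C1 is half changed at 43% of that stretch. The blind forecast that C4-C1 would change before C5-C1 along the path has the numbers leaning against it: they put C5-C1 ahead, though not by enough on every measure for a firm call. As to the shape of the path, the forecast that the path would run in one stage holds: the path runs in one stage.

Beyond the transition state, the same two ring bonds are the thing to read once more. At 99% of the stretch of the path in which the bonds change the electronic energy at B3LYP-D3(BJ)/def2-SVP in the gas phase is 41.9 kcal/mol above the minimum at the reactant end of the path, with C4-C1 at 2.57 Å (bond order 0.07), C5-C1 at 2.74 Å (0.05). At 99% of that stretch the path is not yet at its end: the energy there lies 10.6 kcal/mol above the minimum at the product end of the path. The step carries a 31.3 kcal/mol reaction energy in electronic energy between the minima at the two ends of the path at B3LYP-D3(BJ)/def2-SVP in the gas phase.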